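In `COc1ccccc1[C:7]1=[CH:3][O:8][C:6]1(C)C>>COc1ccccc1[C:7]([CH:3]=[O:8])=[C:6](C)C` one bond has to break, O8-C6, and no new connection between atoms is drawn. The remaining changes lie in the bonds that stay. In the same step O8-C3 rises to a double bond, C7-C6 rises to a double bond, and C3-C7 drops to a single bond. As drawn, from left to right, this step is a four-electron ring opening of a 2H-oxete.

The reactant `COc1ccccc1[C:7]1=[CH:3][O:8][C:6]1(C)C` has a four-membered ring. Within it C6 carries two methyl groups, C3 carries one hydrogen, and C7 carries an aryl ring with a methoxy group ortho to the point of attachment. The breaking bond joins the ring oxygen to the carbon with the two methyl groups. In the product, C3 and O8 make up an aldehyde group on C7, and C7 also holds the aryl ring and the double bond to C6. Two questions open here. What length does the breaking bond reach at the transition state, and which of its two ends takes up the electrons?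

The optimised structures have O8-C6 at 1.50 Å at the reactant end of the path and O8-C6 at 2.10 Å at the transition state. The saddle point has a single imaginary frequency of 467i cm-1. For the bonds themselves, by bond order is meant the Wiberg bond order in the IAO basis, by charge the IAO charge, at B3LYP-D3(BJ)/def2-SVP. The computed transition state holds O8-C6 with a bond order of 0.39 at the transition state. O8-C6 stands at 61% of its change in bond order. The neighbouring bonds in the ring show O8-C3 with a bond order of 1.42, C7-C6 with a bond order of 1.13 and C3-C7 with a bond order of 1.43.

Now the two ends of the breaking bond. The oxygen end goes from a charge of -0.37 e on O8 at the reactant end of the path to a charge of -0.47 e on O8 at the transition state. The carbon end goes from a charge of 0.27 e on C6 at the reactant end of the path to a charge of 0.29 e on C6 at the transition state.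

Where between reactant and product does this structure lie? The transition state is late. As for the course of the reaction, the path has a single stage.

How high is the climb? The level here is ωB97M-V/def2-TZVP//B3LYP-D3(BJ)/def2-SVP in the gas phase and the kind of energy electronic energy, save where another is named; a barrier is measured from the reactant at its lowest located minimum. On that footing the calculation arrives at a 28.4 kcal/mol barrier at ωB97M-V/def2-TZVP//B3LYP-D3(BJ)/def2-SVP in the gas phase, in electronic energy, above the reactant at its lowest located minimum. Does a continuum medium alter the height? Of the settings examined, the barrier, counted from the reactant at its lowest located minimum, falls by 1.4 kcal/mol on the way from the gas phase into the SMD (solvation model based on density) continuum model of acetonitrile, at B3LYP-D3(BJ)/def2-SVP, in electronic energy. Beside this, the barrier, counted from the reactant at its lowest located minimum, moves by 0.7 kcal/mol, which counts as about the same, on the way from the gas phase into the SMD (solvation model based on density) continuum model of toluene, at B3LYP-D3(BJ)/def2-SVP, in electronic energy.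

Where does the step end? The product `COc1ccccc1C(C=O)=C(C)C` comes with a reaction energy of -15.8 kcal/mol at ωB97M-V/def2-TZVP//B3LYP-D3(BJ)/def2-SVP in the gas phase, in electronic energy, between the reactant and the product, each at its lowest located minimum.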